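What barrier and what transition state belong to the step `CC[C:3](=O)[O:7]/[CH:5]=[N:1]/c1ccccc1F>>CC[C:3](=O)[N:1](c1ccccc1F)[CH:5]=[O:7]`?

On seeing the structures, the forecaster pictured a cyclic arrangement of N1, C5, O7 and C3 through which all the bond changes would move. The step drawn here, read from left to right, is a Mumm rearrangement. In `CC[C:3](=O)[O:7]/[CH:5]=[N:1]/c1ccccc1F` the propanoyl group sits on O7 through its carbonyl carbon C3, O7 is bonded to C5, and C5 carries a double bond to N1, which bears the ortho-fluorophenyl ring. In `CC[C:3](=O)[N:1]([CH:5]=[O:7])c1ccccc1F` C3 is bonded to N1, N1 also bears C5 and the ring, and C5 carries a double bond to O7. N1-C3 forms and O7-C3 breaks. C5-O7 rises to a double bond, and C5-N1 drops to a single bond.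

The forecaster reasoned that the nitrogen lone pair would swing toward C3. The forecaster expected the carbonyl on C3 to pyramidalize as the nitrogen came in. The forecaster judged that a cycle of this kind would be costly to close. It reasoned that the ortho-fluorophenyl ring would pull electron density away from N1 and lower its donor strength. The forecaster expected the barrier of this unassisted step to carry the cost of the cycle and of the weakened nitrogen.

The forecaster expected a stable product and a clearly downhill step. That energy gain should pull the transition state toward the reactant side. The forecaster argued that the cycle and a fairly strong acyl-oxygen bond would keep it from being early. The forecaster concluded that the transition state would be central. The two changing bonds on C3 should have similar lengths, and both should be stretched relative to normal single bonds. The forecaster reasoned that the nitrogen would attack a carbonyl already partly tetrahedral, which would leave N1-C3 slightly shorter than O7-C3.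

Now to the calculated structure. The saddle point connecting the two ends has a single imaginary frequency of 329i cm-1. N1-C3 makes up 38% of the stretching of the two forming and breaking bonds in the imaginary mode, and O7-C3 makes up 62% of the stretching of the two forming and breaking bonds in the imaginary mode. The breaking bond starts with O7-C3 at 1.41 Å at the reactant end of the path. The optimised structure then has O7-C3 at 1.83 Å at the transition state; the forecast of 1.90 Å for O7-C3 is 0.07 Å longer than the calculated value and counts as a hit. The bond that forms comes in with N1-C3 at 1.93 Å; the forecast of 1.85 Å for N1-C3 is 0.08 Å shorter than the calculated value and counts as a hit. The guess that N1-C3 would be slightly shorter than O7-C3 does not hold, however: N1-C3 is the longer of the two at the transition state. Along the path the new bond settles at N1-C3 at 1.43 Å at the product end of the path.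

The electronic picture comes next. Throughout this part, the charges are IAO charges and the bond orders are of Wiberg's kind, in the IAO basis, at B3LYP-D3(BJ)/def2-SVP. On the oxygen the calculation sets a charge of -0.32 e on O7 at the reactant end of the path beside a charge of -0.42 e on O7 at the transition state. The nitrogen has a charge of -0.32 e on N1 at the reactant end of the path beside a charge of -0.28 e on N1 at the transition state. The acyl carbon has a charge of 0.53 e on C3 at the reactant end of the path beside a charge of 0.50 e on C3 at the transition state.

For the bonds on C3 the computed structure shows N1-C3 with a bond order of 0.40 and O7-C3 with a bond order of 0.42. The bonds on C5 show C5-O7 with a bond order of 1.39 and C5-N1 with a bond order of 1.49. N1-C3 stands at 38% of its change in bond order, and O7-C3 stands at 54% of its change in bond order. On average the two forming and breaking bonds stand at 46% of their change in bond order, and the structure has a synchronicity of 0.82 at the transition state. As for its place on the path, the blind forecast that the transition state would be central holds: the transition state is central.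

The energies remain. For these, unless the sentence names something else, read every energy as electronic energy at ωB97X-D/def2-TZVP on geometries from B3LYP-D3(BJ)/def2-SVP in the gas phase and every barrier as measured from the reactant at its lowest located minimum. The overall balance of the step is a reaction energy of -13.8 kcal/mol at ωB97X-D/def2-TZVP//B3LYP-D3(BJ)/def2-SVP in the gas phase, in electronic energy, between the reactant and the product, each at its lowest located minimum. The surrounding medium comes in next. Going from the gas phase to the SMD (solvation model based on density) continuum model of acetonitrile at B3LYP-D3(BJ)/def2-SVP, in electronic energy, moves the barrier, counted from the reactant at its lowest located minimum, by 0.7 kcal/mol: the two values count as about the same. Going from the gas phase to the SMD (solvation model based on density) continuum model of toluene at B3LYP-D3(BJ)/def2-SVP, in electronic energy, moves the barrier, counted from the reactant at its lowest located minimum, by 1.0 kcal/mol: the two values count as about the same. The height of the saddle point is the remaining part of the question. With the saddle point and the minima on both sides kept as optimised at B3LYP-D3(BJ)/def2-SVP, the barrier in electronic energy above the reactant at its lowest located minimum in the gas phase comes to 21.1 kcal/mol at B3LYP-D3(BJ)/def2-SVP, 23.5 kcal/mol at B3LYP/6-31G(d), 25.9 kcal/mol at M06-2X/def2-TZVP, 22.2 kcal/mol at ωB97X-D/6-311+G(d,p) and 22.9 kcal/mol at ωB97X-D/def2-TZVP. The blind forecast of 27.0 kcal/mol for the barrier in electronic energy above the reactant at its lowest located minimum at ωB97X-D/def2-TZVP//B3LYP-D3(BJ)/def2-SVP in the gas phase lies 4.1 kcal/mol over the calculated value.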